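Given a four-membered ring with one drawn bond to break, which alkene comes out of the opening, the Z-alkene or the E-alkene, and how high is the barrier to each? Let's put the structures on the board. Here is the Z-alkene path, `C[C@H:7]1[C:8](=O)[CH:3]=[C:2]1c1ccc([N+](=O)[O-])cc1>>C/[CH:7]=[C:2](\c1ccc([N+](=O)[O-])cc1)[CH:3]=[C:8]=O`, and beside it the E-alkene path, `C[C@@H:7]1[C:8](=O)[CH:3]=[C:2]1c1ccc([N+](=O)[O-])cc1>>C/[CH:7]=[C:2](/c1ccc([N+](=O)[O-])cc1)[CH:3]=[C:8]=O`. We read the ring off the left-hand side of each: four carbons, C2, C3, C8 and C7. C8 carries the carbonyl oxygen, C7 carries the methyl group and one hydrogen, C3 carries a hydrogen, and C2 carries the nitrophenyl ring. C2 and C3 share the double bond of the ring. The two drawings of the reactant are mirror images, differing in their handedness at C7, but either enantiomer can take either path.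

Now we look at the right-hand sides. On both paths, the one drawn bond to break is C8-C7. In the same step, C3-C2 drops to a single bond, C8-C3 rises to a double bond and C2-C7 rises to a double bond. C8 ends up doubly bonded to both C3 and its oxygen, which gives a ketene. In terms of bonds, then, the two paths are one and the same, and the fork lies in the name of the new alkene. In the Z-alkene, the methyl group on C7 and the nitrophenyl ring on C2 stand on the same side of C2-C7. In the E-alkene, the methyl group stands on the side of C3.

The drawings take us this far, and the rest is for the calculation. We have two questions to settle, and for the one on bonds, bond orders are Wiberg bond orders in the IAO basis, at B3LYP-D3(BJ)/def2-SVP. How far has the breaking bond come at each transition state? On the Z-alkene path, C8-C7 stands at 56% of its change in bond order at the Z-alkene transition state. Along the E-alkene path, C8-C7 stands at 58% of its change in bond order at the E-alkene transition state.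

That leaves the heights. The level here is ωB97M-V/def2-TZVP//B3LYP-D3(BJ)/def2-SVP in the gas phase and the kind of energy electronic energy, save where another is named; a barrier is measured from the reactant at its lowest located minimum. What does each transition state come to? Going from the E-alkene path to the Z-alkene path lowers the barrier in electronic energy above the reactant at its lowest located minimum at ωB97M-V/def2-TZVP//B3LYP-D3(BJ)/def2-SVP in the gas phase by 3.5 kcal/mol, from 31.2 kcal/mol to 27.7 kcal/mol. With that gap on the board, the Z-alkene path is favoured over the E-alkene path, of the paths computed.

Do the two transition states stand apart in the breaking bond? The share of its change in bond order that C8-C7 has made at the E-alkene transition state, 58%, and that at the Z-alkene transition state, 56%, are about the same. And where on its path does each one sit? The transition state is central in both paths.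

Now we turn to the far ends of the paths. How do the two products stand against the reactant? The reaction energy in electronic energy between the reactant and the product, each at its lowest located minimum at ωB97M-V/def2-TZVP//B3LYP-D3(BJ)/def2-SVP in the gas phase on the E-alkene path, 0.3 kcal/mol, and that on the Z-alkene path, 0.7 kcal/mol, are about the same. And what do the barriers look like at the level that gave us the geometries? The barrier in electronic energy above the reactant at its lowest located minimum at B3LYP-D3(BJ)/def2-SVP in the gas phase on the E-alkene path, 28.3 kcal/mol, is higher than that on the Z-alkene path, 24.9 kcal/mol.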